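Look first at what hangs on the reacting atoms in `CC(C)/[CH:8]=[S+:6]/[O-:2].C1CC1[CH:9]=[CH2:5]>>CC(C)[C@H:8]1[S:6][O:2][C@H:9](C2CC2)[CH2:5]1`. On the left, C8 carries an isopropyl group and one hydrogen and is joined to S6, which bears a positive charge. O2 sits on S6 and bears the negative charge. In the alkene, C9 carries a cyclopropyl group and C5 is a bare methylene end. As drawn, from left to right, this step is a 1,3-dipolar cycloaddition of a sulfine (a thiocarbonyl oxide) to an alkene. C8-C5 and O2-C9 are the new bonds, while C8-S6 and C5-C9 each drop to a single bond. The product is a ring of five atoms, S6 and O2 sit next to each other in it, and no formal charge remains.

The forecaster reasoned that the cyclopropyl group would raise the alkene's highest occupied orbital and help the carbon end of the dipole. It thought this help would be modest. The isopropyl group on C8 should add some resistance to the new carbon-carbon bond. The forecaster judged the climb to be that of a moderately activated dipole meeting an unactivated alkene. For the overall energy, the forecaster reasoned that the dipole would give up a weak carbon-sulfur pi bond and its charge separation. The alkene would give up its pi bond as well. Two strong sigma bonds should repay this, so the step should be firmly downhill. The forecaster thought the limited strength of the sulfur-oxygen single bond would temper that gain.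

For the numbers that come next, the level is ωB97M-V/def2-TZVP//B3LYP-D3(BJ)/def2-SVP in the gas phase and the energies are given in electronic energy, unless something else is named; a barrier is counted from the separated molecules. The calculation finds a barrier in electronic energy above the separated molecules at ωB97M-V/def2-TZVP//B3LYP-D3(BJ)/def2-SVP in the gas phase that comes to 18.8 kcal/mol. The blind forecast of 17.0 kcal/mol for the barrier in electronic energy above the separated molecules at ωB97M-V/def2-TZVP//B3LYP-D3(BJ)/def2-SVP in the gas phase came out 1.8 kcal/mol too low, which counts as a hit.

From where is that climb counted? The two partners can first settle into a complex, and from there the calculation has a barrier in electronic energy above the complex of the two partners at ωB97M-V/def2-TZVP//B3LYP-D3(BJ)/def2-SVP in the gas phase that comes to 23.1 kcal/mol. The gap between the two zeros comes next: counted from the complex of the two partners the barrier in electronic energy at B3LYP-D3(BJ)/def2-SVP in the gas phase is 7.9 kcal/mol higher than counted from the separated molecules. Keep basis-set superposition in mind: with a double-zeta basis, partners that sit close use each other's basis functions, so the complex and the saddle point both come out a few kcal/mol too low relative to the separated molecules.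

Now keep the saddle point and the minima and change only the method. Side by side, the barrier in electronic energy above the separated molecules in the gas phase, always with the saddle point and the minima on both sides as optimised at B3LYP-D3(BJ)/def2-SVP, comes to 7.7 kcal/mol at B3LYP-D3(BJ)/def2-SVP, 12.4 kcal/mol at M06-2X/6-311+G(d,p), 11.1 kcal/mol at M06-2X/6-31G(d), 14.8 kcal/mol at ωB97X-D/6-311+G(d,p) and 18.8 kcal/mol at ωB97M-V/def2-TZVP. Read as shifts, set against B3LYP-D3(BJ)/def2-SVP, M06-2X/6-31G(d)//B3LYP-D3(BJ)/def2-SVP raises the barrier, counted from the separated molecules, by 3.4 kcal/mol, both in electronic energy in the gas phase. In the same way, set against B3LYP-D3(BJ)/def2-SVP, M06-2X/6-311+G(d,p)//B3LYP-D3(BJ)/def2-SVP raises the barrier, counted from the separated molecules, by 4.7 kcal/mol, both in electronic energy in the gas phase. Then, set against B3LYP-D3(BJ)/def2-SVP, ωB97X-D/6-311+G(d,p)//B3LYP-D3(BJ)/def2-SVP raises the barrier, counted from the separated molecules, by 7.1 kcal/mol, both in electronic energy in the gas phase.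

The last change is the surroundings. Going from the gas phase to a conductor-like polarizable continuum model of acetonitrile at B3LYP-D3(BJ)/def2-SVP, in electronic energy, raises the barrier, counted from the separated molecules, by 1.8 kcal/mol. Alongside it, going from the gas phase to the SMD (solvation model based on density) continuum model of acetonitrile at B3LYP-D3(BJ)/def2-SVP, in electronic energy, raises the barrier, counted from the separated molecules, by 1.8 kcal/mol. For the other solvent, going from the gas phase to the SMD (solvation model based on density) continuum model of toluene at B3LYP-D3(BJ)/def2-SVP, in electronic energy, raises the barrier, counted from the separated molecules, by 1.4 kcal/mol.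

Where the ring ends up in energy is the final question. The path closes with a reaction energy in electronic energy between the minima at the two ends of the path at ωB97M-V/def2-TZVP//B3LYP-D3(BJ)/def2-SVP in the gas phase that comes to -32.6 kcal/mol. The same two minima show a reaction energy in electronic energy between the minima at the two ends of the path at B3LYP-D3(BJ)/def2-SVP in the gas phase that comes to -37.4 kcal/mol. The separate molecules show a reaction energy in electronic energy between the separate, relaxed molecules of the two sides at ωB97M-V/def2-TZVP//B3LYP-D3(BJ)/def2-SVP in the gas phase that comes to -36.9 kcal/mol. On the energy of the whole step, the blind forecast of -30.0 kcal/mol for the reaction energy in electronic energy between the separate, relaxed molecules of the two sides at ωB97M-V/def2-TZVP//B3LYP-D3(BJ)/def2-SVP in the gas phase came out 6.9 kcal/mol too high.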